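The bonds to make and break stand in `C/[CH:3]=[N:4]\O.[H]/N=[CH:5]\[OH:2]>>[H]/N=[CH:5]\[N:4](O)[CH:3](C)[OH:2]`: N4-C5 forms, C3-O2 forms and C5-O2 breaks. A carbon-nitrogen bond forms, a carbon-oxygen bond forms, a carbon-oxygen bond breaks and a carbon-nitrogen double bond becomes a single bond: this step and the other members of its class, steps that start from two molecules, taken from a public data set and computed anew, share this pattern of bonds. Membership goes by the changing bonds and by which of them share an atom, not by what else the molecules bear; the largest member has 10 non-hydrogen atoms.

What are the two molecules? One is acetaldehyde oxime. Its C3 bears a methyl group and one hydrogen and is joined by a double bond to N4, and N4 bears a hydroxyl group. The other is formimidic acid. Its C5 bears one hydrogen, a double bond to an imine nitrogen with a hydrogen of its own, and the hydroxyl oxygen O2.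

What passes between them? The hydroxyl group of O2 goes from C5 to C3, and C5 goes to N4 in exchange, taking its hydrogen and its imine nitrogen along. C3-N4 drops to a single bond.

Which atoms make up the reacting centre? At the saddle point C3, N4, C5 and O2 form a ring of four atoms.

What is new in the product? Two molecules have become one. C3 now bears the methyl group, one hydrogen, N4 and O2. N4 bears C3, C5 and its hydroxyl group. C5 bears one hydrogen, N4 and the imine nitrogen.

Electronic energies in the gas phase, barriers from the separated molecules; both levels on geometries from B3LYP-D3(BJ)/def2-SVP. Between M06-2X/def2-TZVP and ωB97M-V/def2-TZVP this step's barrier moves by -1.9 kcal/mol: from 64.7 kcal/mol to 62.8 kcal/mol. Over 70 steps of the class, computed alike, that change has a median of -2.6 kcal/mol; its middle eight tenths run from -3.7 kcal/mol to -1.7 kcal/mol: this step lies inside that span. The barrier at ωB97M-V/def2-TZVP of a next step computed alike is estimated by its barrier at M06-2X/def2-TZVP with the class's median added, give or take 1.1 kcal/mol: eight of ten or more of the counted steps lay inside. For this step the sum of 64.7 kcal/mol and the median is 62.1 kcal/mol; the barrier at ωB97M-V/def2-TZVP is 62.8 kcal/mol, 0.7 kcal/mol away, within the allowance; without the median the distance is 1.9 kcal/mol. The 70 steps counted include this step.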